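What did the forecaster have to go on? It saw the drawn structures: the reactant `[H]/N=C(/C)C1C[CH:4]1[C:6](=O)[NH2:3]`, a cyclopropane that bears a primary amide group on C4, and the two fragments `[H]/N=C(/C)C1C[CH2:4]1` and `[NH:3]=[C:6]=O`. It was also told which bonds change. C4-C6 breaks, N3-H3 breaks, and C4-H3 forms. It saw no energy, no length and no bond order of the calculation.

From the structures alone, the forecaster reasoned that H3 would have to cross from N3 to C4 inside a ring of four atoms. It reasoned that a hydrogen bridging two atoms so close together would be awkward to place. The forecaster thought the ring carbon a poor site for building charge of either sign. It expected some help from the nitrogen lone pair pushing toward the cumulated double bonds of the fragment. The forecaster judged the imine group too remote to take part. The barrier should therefore be high, it argued. On geometry, the forecaster assumed that C4-C6 would be stretched a good deal before the hydrogen could bridge. It expected C4-H3 to be still long at that point. The forecaster pictured a costly fragmentation of a stable amide into two molecules, so it expected a late transition state.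

What has to be known to begin with is whether there is one saddle point to speak of, and here the path runs in one stage. Where, then, do the atoms stand on it? The carbon-carbon bond comes up for inspection, starting from C4-C6 at 1.50 Å at the reactant end of the path. The optimised saddle point has C4-C6 at 1.78 Å at the transition state. On that distance, the forecast of 2.15 Å for C4-C6 is 0.37 Å longer than the calculated value. How close has the hydrogen come to the ring carbon? The same structure shows C4-H3 at 1.26 Å, and the bond it leaves stands with N3-H3 at 1.45 Å. The forecast of 1.45 Å for C4-H3 is 0.19 Å longer than the calculated value.

Lengths alone do not say how much of each bond is left, and a measure is needed for that: by bond order is meant the Wiberg bond order in the IAO basis, by charge the IAO charge, at B3LYP-D3(BJ)/def2-SVP. By that measure, C4-C6 has covered 44% of the way to its product bond order at the transition state. For the hydrogen's new partner, C4-H3 has covered 47% of the way to its product bond order, and for its old one, N3-H3 has covered 69% of the way to its product bond order. Over the set, the three forming and breaking bonds have made 53% of their change in bond order on average. As to where on the path this places the saddle point, the blind forecast that the transition state would be late does not hold: the saddle point is central.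

How high is the climb? A convention must be fixed before any answer: barriers are counted from the minimum at the reactant end of the path; unless something else is named they are given in electronic energy, in the gas phase, at M06-2X/def2-TZVP//B3LYP-D3(BJ)/def2-SVP. Does the choice of functional matter for the height? In the calculation, keeping the structures of the saddle point and of the minima on both sides as B3LYP-D3(BJ)/def2-SVP gave them, the barrier in electronic energy above the minimum at the reactant end of the path in the gas phase is 76.5 kcal/mol at B3LYP-D3(BJ)/def2-SVP, 79.0 kcal/mol at ωB97M-V/def2-TZVP and 79.1 kcal/mol at M06-2X/def2-TZVP. Against that last figure, the blind forecast of 65.0 kcal/mol for the barrier in electronic energy above the minimum at the reactant end of the path at M06-2X/def2-TZVP//B3LYP-D3(BJ)/def2-SVP in the gas phase lies 14.1 kcal/mol under the calculated value.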